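`[CH:6]#[N+:5][O-:7].O=C1CCC[CH:8]=[C:2]1Cl`

Two bonds have to be made: C6-C2 forms and O7-C8 forms. No bond is broken outright. Inside the partners, C6-N5 drops to a double bond and C2-C8 drops to a single bond, as the drawn structures show.

The first partner is `[CH:6]#[N+:5][O-:7]`, a chain of three heavy atoms with a positive formal charge on N5 and a negative one on O7. Its ends are C6 and O7. The second partner is `O=C1CCC[CH:8]=[C:2]1Cl`, a ring of six carbon atoms with a keto group. C2 carries the chlorine atom and stands next to the carbonyl carbon; C8 carries a hydrogen atom and is joined to the methylene chain.

The product is `O=C1CCC[C@@H:8]2[O:7][N:5]=[CH:6][C@:2]12Cl`. C6 is now bonded to C2, and O7 to C8, so a second ring of five atoms, made of C2, C6, N5, O7 and C8, shares the C2-C8 edge with the carbocycle. At the transition state the reacting atoms form a ring of five atoms as well.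

What is open? How many stages does the path have? Where on it does the transition state lie? How far along is each of the two new bonds there? And how high is the barrier?

Two conventions come in front of the numbers. For the energies, unless something else is named, an energy here is an electronic energy at B3LYP-D3(BJ)/def2-SVP in the gas phase, and a barrier is counted from the complex of the two partners. For the bonds, bond orders are Wiberg bond orders in the IAO basis.

On the number of stages the computed path is plain: the path has a single stage.

The walk starts at the reactant end, and the things to look at there are the two gaps, from C6 to C2 and from O7 to C8. In the calculation, at 1% of the stretch of the path in which the bonds change the electronic energy at B3LYP-D3(BJ)/def2-SVP in the gas phase is 9.3 kcal/mol above the complex of the two partners, with C6-C2 at 2.60 Å (bond order 0.04), O7-C8 at 2.50 Å (0.06).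

Next comes the top of the profile. Where is it? According to the optimised path, the transition state lies at 36% of the stretch of the path in which the bonds change. In terms of the bonds, judged by how far the bond changes have come, the transition state is early.

Has one of the two new bonds come further than the other at that place? The computed bond orders say that at the transition state, C6-C2 and O7-C8 are about equally far along.

Beyond the top, the same two distances and their bond orders are again what to watch. On the product side of the saddle point, at 51% of the stretch of the path in which the bonds change the electronic energy at B3LYP-D3(BJ)/def2-SVP in the gas phase is 15.0 kcal/mol above the complex of the two partners, with C6-C2 at 1.98 Å (bond order 0.53), O7-C8 at 2.11 Å (0.43).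

Where does each new bond reach the midpoint of its change? For the carbon-carbon bond, C6-C2 is half changed at 48% of the stretch of the path in which the bonds change. For the carbon-oxygen bond, O7-C8 is half changed at 53% of that stretch.

There remains the height of the barrier. The geometry's own level yields a barrier in electronic energy above the complex of the two partners at B3LYP-D3(BJ)/def2-SVP in the gas phase that comes to 18.4 kcal/mol. A second energy on the same geometries leads to a barrier in electronic energy above the complex of the two partners at ωB97M-V/def2-TZVP//B3LYP-D3(BJ)/def2-SVP in the gas phase that comes to 20.0 kcal/mol.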